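`CO[C:7]1=[CH:5][CH:2]=[CH:8]C1.FC(F)[CH:4]=[O:9]`

What does a methoxy group in place of an ethyl group on C7 do to the barrier and the transition state of this addition of a substituted cyclopentadiene to an aldehyde?

The methoxy member is drawn as `CO[C:7]1=[CH:5][CH:2]=[CH:8]C1.FC(F)[CH:4]=[O:9]>>CO[C@:7]12C[C@H:8]([CH:2]=[CH:5]1)[O:9][C@H:4]2C(F)F`. Its diene, `CO[C:7]1=[CH:5][CH:2]=[CH:8]C1`, has the methoxy group on C7, and the diene of the ethyl member, `CC[C:7]1=[CH:5][CH:2]=[CH:8]C1`, has the ethyl group on the same atom. The aldehyde in both is `FC(F)[CH:4]=[O:9]`, with the difluoromethyl group on C4. C7-C4 forms between the diene end C7 and the carbonyl carbon, and C8-O9 forms at the other end of the diene. The changed group sits directly on C7, an atom that gains a bond. Both members are taken along the exo path, through a ring of six reacting atoms.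

The forecaster reasoned that the two fluorines made the carbonyl strongly electrophilic and that a diene richer in electrons would have a lower barrier. It thought that the methoxy lone pair would donate far more strongly than the ethyl group. It reasoned that methoxy was also the smaller group at the carbon that turned quaternary. The forecaster concluded that the methoxy member would have the lower barrier by a clear margin.

Unless something else is named, barriers are counted from the separated molecules and given in electronic energy, in the gas phase, at ωB97M-V/def2-TZVP//B3LYP-D3(BJ)/def2-SVP. The blind forecast that the methoxy member would have the lower barrier does not hold: the barrier in electronic energy above the separated molecules at ωB97M-V/def2-TZVP//B3LYP-D3(BJ)/def2-SVP in the gas phase for the methoxy member, 18.2 kcal/mol, is higher than that for the ethyl member, 16.1 kcal/mol. Set side by side, the barrier in electronic energy above the separated molecules at ωB97M-V/def2-TZVP//B3LYP-D3(BJ)/def2-SVP in the gas phase of the methoxy member lies 2.1 kcal/mol above that of the ethyl member. On the size of that gap, the blind forecast of 2.5 kcal/mol for the gap by which the methoxy member would lie below the other, both barriers taken in electronic energy above the separated molecules at ωB97M-V/def2-TZVP//B3LYP-D3(BJ)/def2-SVP in the gas phase, came out 4.6 kcal/mol too large. The barrier in electronic energy above the separated molecules at B3LYP-D3(BJ)/def2-SVP in the gas phase for the ethyl member, 10.1 kcal/mol, is lower than that for the methoxy member, 13.3 kcal/mol.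

Now the two transition states, bond by bond. By bond order is meant the Wiberg bond order in the IAO basis, by charge the IAO charge, at B3LYP-D3(BJ)/def2-SVP. The substituent stands on C7, and C7-C4 is the bond to ask about next. The two members are about the same in the C7-C4 distance and the charge on C8, all at the transition state. The other new bond is C8-O9. In the calculation, C8-O9 at the transition state of the ethyl member, 2.08 Å, is longer than that bond at the transition state of the methoxy member, 2.00 Å. Back at the atom that carries the group, the charge on C7 at the transition state of the methoxy member, 0.19 e, is more positive than that at the transition state of the ethyl member, 0.02 e. On the carbonyl unit, the methoxy member shows C4 with a charge of 0.08 e at the transition state of the methoxy member and O9 with a charge of -0.45 e. The ethyl member shows C4 with a charge of 0.10 e at the transition state of the ethyl member and O9 with a charge of -0.47 e. As for position along the path, the transition state is central in both members.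

Both steps end in a bicyclic product, `CO[C@@]12C=C[C@@H](C1)O[C@H]2C(F)F` for the methoxy member and `CC[C@]12C=C[C@H](C1)O[C@@H]2C(F)F` for the ethyl member. For these two products, the reaction energy in electronic energy between the separate, relaxed molecules of the two sides at ωB97M-V/def2-TZVP//B3LYP-D3(BJ)/def2-SVP in the gas phase for the ethyl member, -18.1 kcal/mol, is lower than that for the methoxy member, -13.8 kcal/mol.

Which distance at the transition state goes along with the barrier in this pair?

In this pair the lower barrier in electronic energy above the separated molecules at ωB97M-V/def2-TZVP//B3LYP-D3(BJ)/def2-SVP in the gas phase goes with the longer C8-O9 distance at the transition state.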